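Start with the frontier orbitals of the two molecules in `CS(=O)(=O)[N:7]=[N+:6]=[N-:2].C[C:9]#[C:3]C(F)F>>CS(=O)(=O)[n:7]1[n:6][n:2][c:3](C(F)F)[c:9]1C`. Partner A is `CS(=O)(=O)[N:7]=[N+:6]=[N-:2]`, which bears N2, N6 and N7, and partner B is `C[C:9]#[C:3]C(F)F`, which bears C3 and C9. For partner A the calculation places the HOMO of partner A at -8.2 eV at B3LYP-D3(BJ)/def2-SVP and the LUMO of partner A at -2.1 eV at B3LYP-D3(BJ)/def2-SVP. Partner B has the HOMO of partner B at -7.8 eV at B3LYP-D3(BJ)/def2-SVP and the LUMO of partner B at 0.2 eV at B3LYP-D3(BJ)/def2-SVP. Which filled orbital lies closer to which empty one? The gap from the HOMO of partner A to the LUMO of partner B at B3LYP-D3(BJ)/def2-SVP, 8.4 eV, is larger than the gap from the HOMO of partner B to the LUMO of partner A at B3LYP-D3(BJ)/def2-SVP, 5.7 eV. An orbital gap describes two separate molecules, and by itself it tells us nothing yet about the reacting pair.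

So what do the structures demand? The step drawn here, read from left to right, is a 1,3-dipolar cycloaddition of an azide to an alkyne. The terminal nitrogen N2 must bond to C3, the carbon bearing the difluoromethyl group. N7, which carries the methylsulfonyl group, must bond to C9, the carbon bearing the methyl group. The product is a five-membered ring of three nitrogens and two carbons.

What has to be known next is how long these two new contacts are at the saddle point. The optimised structure, with a single imaginary frequency of 355i cm-1, has 2.28 Å for N7-C9 and 2.11 Å for N2-C3 at the transition state. Against that stand an N7-C9 distance of 1.37 Å at the product end of the path and an N2-C3 distance of 1.36 Å.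

Lengths alone leave open how far each bond has come, and that calls for a defined measure: bond orders are Wiberg bond orders in the IAO basis and charges are IAO charges, at B3LYP-D3(BJ)/def2-SVP. On that measure, N7-C9 has made 18% of its change in bond order at the transition state, and N2-C3 has made 24% of its change in bond order. How evenly are the two being made? The calculation reports a synchronicity of 0.86 at the transition state. What has become of the links inside each partner? The saddle point carries an N6-N2 bond order of 2.15 at the transition state and a C9-C3 bond order of 2.45. Where, then, does this point lie on the path, and is there anything else along the way? The saddle point is early, and the path has a single stage.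

Does charge really pass between the partners, and in which direction? Partner B has given up 0.08 e of charge at the transition state, and partner A has taken up 0.08 e of charge at the transition state.

Only now can we ask how high the climb to this point is. For the energies, unless something else is named, barriers are counted from the complex of the two partners and given in electronic energy, in the gas phase, at ωB97M-V/def2-TZVP//B3LYP-D3(BJ)/def2-SVP. The step has to pass a barrier that comes to 23.5 kcal/mol above the complex of the two partners, in electronic energy at ωB97M-V/def2-TZVP//B3LYP-D3(BJ)/def2-SVP in the gas phase. And where does it end? The ring closes with a reaction energy that comes to -63.1 kcal/mol between the minima at the two ends of the path, in electronic energy at ωB97M-V/def2-TZVP//B3LYP-D3(BJ)/def2-SVP in the gas phase.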